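I start with what is drawn. The first molecule is `CC/[CH:8]=[N+:5](/C)[O-:9]`. C8 carries an ethyl group and one hydrogen. N5 carries a methyl group and a formal positive charge. O9 sits on N5 with a formal negative charge. C8 and N5 are joined by a double bond.

The second molecule is `N#CC[CH:1]=[CH2:4]`. C4 is a bare methylene end. C1 carries one hydrogen and a methylene group that ends in a cyano group. C1 and C4 are joined by a double bond.

Now the product, `CC[C@@H:8]1[N:5](C)[O:9][CH2:4][C@@H:1]1CC#N`. I trace the ring: C8, N5, O9, C4, C1, back to C8. Five atoms. I commit to the bond changes. C8-C1 forms. O9-C4 forms. C8-N5 drops to a single bond. C1-C4 drops to a single bond. The cyanomethyl group on C1 ends up next to the ethyl group on C8. The calculation has an exo transition state for this step.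

The saddle point and the minima on both sides were optimised at B3LYP-D3(BJ)/def2-SVP in the gas phase. The other levels are single points on those structures. I fix the convention now: barriers are counted from the separated molecules; unless something else is named they are given in electronic energy, in the gas phase, at B3LYP-D3(BJ)/def2-SVP.

What is open? How high is the barrier at the geometry's own level? What does each of the other levels do to it, and by how much?

Shifts come before barriers. I take the nearest name, the same basis set: set against B3LYP-D3(BJ)/def2-SVP, B3LYP/def2-SVP//B3LYP-D3(BJ)/def2-SVP raises the barrier, counted from the separated molecules, by 9.2 kcal/mol, both in electronic energy in the gas phase. Next the level that differs in both parts of its name: set against B3LYP-D3(BJ)/def2-SVP, ωB97X-D/6-311+G(d,p)//B3LYP-D3(BJ)/def2-SVP raises the barrier, counted from the separated molecules, by 4.9 kcal/mol, both in electronic energy in the gas phase.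

Now the barriers themselves, in that order of levels. The geometry's own level yields a 9.8 kcal/mol barrier in electronic energy above the separated molecules at B3LYP-D3(BJ)/def2-SVP in the gas phase. The single points of the second level put a 19.0 kcal/mol barrier in electronic energy above the separated molecules at B3LYP/def2-SVP//B3LYP-D3(BJ)/def2-SVP in the gas phase on this step. For the third level I note a 14.8 kcal/mol barrier in electronic energy above the separated molecules at ωB97X-D/6-311+G(d,p)//B3LYP-D3(BJ)/def2-SVP in the gas phase.

The reaction energies get the same walk. I begin with a reaction energy of -27.8 kcal/mol in electronic energy between the separate, relaxed molecules of the two sides at B3LYP-D3(BJ)/def2-SVP in the gas phase. Then comes a reaction energy of -20.0 kcal/mol in electronic energy between the separate, relaxed molecules of the two sides at B3LYP/def2-SVP//B3LYP-D3(BJ)/def2-SVP in the gas phase. The closing entry is a reaction energy of -29.7 kcal/mol in electronic energy between the separate, relaxed molecules of the two sides at ωB97X-D/6-311+G(d,p)//B3LYP-D3(BJ)/def2-SVP in the gas phase.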